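The isopropoxy member: `CC(C)O/[CH:3]=[CH:1]\[CH2:8][O:2][C:5]#[N:6]>>CC(C)O[C@@H:3]([CH:1]=[CH2:8])[N:6]=[C:5]=[O:2]`. The propanoyl member: `CCC(=O)/[CH:3]=[CH:1]\[CH2:8][O:2][C:5]#[N:6]>>CCC(=O)[C@H:3]([CH:1]=[CH2:8])[N:6]=[C:5]=[O:2]`.

Read from left to right, both reactions drawn here are of one class: each is a [3,3]-sigmatropic rearrangement of an allylic cyanate or thiocyanate to an isocyanate or isothiocyanate.

The isopropoxy member and the propanoyl member share one reacting frame. Each reactant is an allylic cyanate: the methylene carbon C8 carries O2, O2 is bonded to C5, and C5 is triple-bonded to N6. On its other side, C8 is joined to C1, and C1 is double-bonded to C3. In both reactions, N6-C3 forms and O2-C8 breaks. In the same step, C5-O2 rises to a double bond, C8-C1 rises to a double bond and C1-C3 drops to a single bond. N6-C5 is drawn triple in the reactant and double in the product. At the transition state the reacting atoms form a ring of six atoms. The one group that is changed stands directly on C3, an atom that gains a bond: the isopropoxy member has the isopropoxy group there, attached through its oxygen, and the propanoyl member has the propanoyl group, attached through its carbonyl carbon. Each product is an isocyanate in which C3 bears N6, the changed group, one hydrogen and a vinyl group made up of C1 and C8.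

For either member a barrier is the height above the reactant at its lowest located minimum; electronic energy and the gas phase apply to every barrier here; no structure is optimised anew for either level: the geometries are those of B3LYP-D3(BJ)/def2-SVP; which barrier is the lower is said only for gaps over 1.0 kcal/mol.

At B3LYP-D3(BJ)/def2-SVP the barrier is 9.3 kcal/mol for the isopropoxy member and 15.2 kcal/mol for the propanoyl member; the gap is 5.9 kcal/mol, and the lower barrier is the isopropoxy member's.

At ωB97M-V/def2-TZVP one finds a barrier of 13.1 kcal/mol for the isopropoxy member and of 20.4 kcal/mol for the propanoyl member, a gap of 7.3 kcal/mol with the isopropoxy member as the lower.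

The barriers move by +3.8 kcal/mol for the isopropoxy member and by +5.2 kcal/mol for the propanoyl member between B3LYP-D3(BJ)/def2-SVP and ωB97M-V/def2-TZVP; the gap between the two, counted as the propanoyl member's barrier less the isopropoxy member's, changes from +5.9 kcal/mol to +7.3 kcal/mol, by 1.4 kcal/mol.

For the 206 pairs counted in this class, which 148 reactions make up, 5.0 kcal/mol is the median size of a barrier's move and 0.7 kcal/mol that of a gap's; eight of ten gaps move by 1.5 kcal/mol or less; counted over the 141 pairs whose gap is called at B3LYP-D3(BJ)/def2-SVP: the same order at ωB97M-V/def2-TZVP in 126, the other order in none, too close to call in 15; this pair is one of those counted.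

Should a further pair of this class come up, the gap at B3LYP-D3(BJ)/def2-SVP carries over to ωB97M-V/def2-TZVP as it is, within 1.5 kcal/mol in eight cases of ten; against a gap's 0.7 kcal/mol, a barrier's own median move is 5.0 kcal/mol: twice as much or more; these numbers are on the change of level alone, not on how true either level is.

This pair's own move of the gap, 1.4 kcal/mol, lies within the 1.5 kcal/mol that covers eight cases of ten; the pair's order holds: the isopropoxy member has the lower barrier at B3LYP-D3(BJ)/def2-SVP and at ωB97M-V/def2-TZVP.

How often such an estimate holds was counted on some computed cases of the class; for further cases it may hold less often.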